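How much does the barrier for this ring losing carbon monoxide depend on the level of theory?

Let us begin with the drawing. The reactant `Fc1cccc([C:6]2=[CH:3][CH2:5][C:1](=[O:4])[CH2:8]2)c1` is a five-membered ring in which the carbonyl carbon C1 carries O4. C1 has a methylene neighbour on either side, C5 and C8. C5 is joined to C3, which carries one hydrogen, and C8 is joined to C6, which carries a phenyl ring with fluorine at the meta position. C3 and C6 share the ring's carbon-carbon double bond.

The step takes C1 out of the ring. C5-C1 breaks, C8-C1 breaks, and C1-O4 rises to a triple bond, giving `[C-]#[O+]`. What remains is `[CH2:5]=[CH:3][C:6](=[CH2:8])c1cccc(F)c1`: C5-C3 rises to a double bond, C6-C8 rises to a double bond, and C3-C6 drops to a single bond.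

The saddle point and the minima on both sides were optimised at B3LYP-D3(BJ)/def2-SVP in the gas phase, and each other level is a single point on those geometries. Three questions are open. How high is the barrier at the geometry's own level? What do the other two levels give? How far does each of those two lie from the first?

What follows is electronic energy at B3LYP-D3(BJ)/def2-SVP in the gas phase wherever nothing else is named, with each barrier counted from the reactant at its lowest located minimum. For the loss of carbon monoxide from this ring, the calculation finds a barrier of 54.7 kcal/mol in electronic energy above the reactant at its lowest located minimum at B3LYP-D3(BJ)/def2-SVP in the gas phase. Next comes a barrier of 53.9 kcal/mol in electronic energy above the reactant at its lowest located minimum at B3LYP/6-31G(d)//B3LYP-D3(BJ)/def2-SVP in the gas phase. The third level yields a barrier of 55.7 kcal/mol in electronic energy above the reactant at its lowest located minimum at M06-2X/6-31G(d)//B3LYP-D3(BJ)/def2-SVP in the gas phase.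

Now the two ends of the step: where do carbon monoxide and the diene stand relative to the reactant? The step has a reaction energy in electronic energy between the separate, relaxed molecules of the two sides at B3LYP-D3(BJ)/def2-SVP in the gas phase that comes to 32.2 kcal/mol. Next stands a reaction energy in electronic energy between the separate, relaxed molecules of the two sides at B3LYP/6-31G(d)//B3LYP-D3(BJ)/def2-SVP in the gas phase that comes to 29.0 kcal/mol. The third level brings a reaction energy in electronic energy between the separate, relaxed molecules of the two sides at M06-2X/6-31G(d)//B3LYP-D3(BJ)/def2-SVP in the gas phase that comes to 30.4 kcal/mol.

That leaves the barrier's distance from the geometry's own level, taken in the same order. Here, going from B3LYP-D3(BJ)/def2-SVP to B3LYP/6-31G(d)//B3LYP-D3(BJ)/def2-SVP, in electronic energy in the gas phase, moves the barrier, counted from the reactant at its lowest located minimum, by 0.8 kcal/mol, which counts as about the same. For the remaining level, going from B3LYP-D3(BJ)/def2-SVP to M06-2X/6-31G(d)//B3LYP-D3(BJ)/def2-SVP, in electronic energy in the gas phase, raises the barrier, counted from the reactant at its lowest located minimum, by 1.1 kcal/mol.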